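Question: which bonds change when a diazo compound with an acetyl group meets an alkene with two groups on one carbon, and how high is the barrier of that step?

In `CC(=O)[CH:9]=[N+:7]=[N-:3]` the acetyl group sits directly on C9, the carbon end of the diazo unit. C9 carries one hydrogen besides and is double-bonded to N7, which has a formal plus charge and is double-bonded in turn to the terminal N3, which has a formal minus charge. In `C[C:2](C1CC1)=[CH2:1]` C1 is a methylene end with two hydrogens, and C2 carries a methyl group and a cyclopropyl group. The step as drawn leads to `CC(=O)[C@H:9]1[N:7]=[N:3][C@@:2](C)(C2CC2)[CH2:1]1`.

As drawn, from left to right, this step is a 1,3-dipolar cycloaddition of a diazo compound to an alkene.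

Two bonds form, and each joins an end of the diazo unit to an alkene carbon. C9-C1 forms between the diazo carbon and the methylene end. N3-C2 forms between the terminal nitrogen and the carbon with the two groups. C9-N7 drops to a single bond. C1-C2 drops to a single bond. Between the two nitrogens the drawings show a double bond on both sides of the arrow, and the formal charges of the diazo unit are absent from the product. At the saddle point the reacting atoms C9, N7, N3, C2 and C1 form a ring of five atoms, and the carbonyl of the acetyl group is s-trans to the reacting C9-N7 double bond.

New in the product is a five-membered ring with three carbons and two nitrogens. C9 now bears the acetyl group and one hydrogen beside its two ring bonds, and C2 bears the methyl and cyclopropyl groups beside its two ring bonds. Both carbons are stereocentres as drawn.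

Counted from the separated molecules; in this class two molecules meet at the saddle point; all at B3LYP-D3(BJ)/def2-SVP, geometries and harmonic frequencies too, as ideal gases at 298.15 K and 1 atm each. From electronic to Gibbs free energy a barrier adds three changes: zero-point energy, thermal enthalpy, and entropy times minus the temperature. A correction of +14.5 kcal/mol leads from 14.9 kcal/mol in electronic energy to 29.4 kcal/mol in free energy. By itself the entropy term is +13.7 kcal/mol: two molecules that moved freely are one unit at the saddle point, and that motion is now vibration. 641 reactions counted for the class: a median correction of +14.4 kcal/mol, four in five between +13.4 kcal/mol and +15.5 kcal/mol; here it lies inside that range. What to try on a further reaction of the class: add 14.4 kcal/mol, allow a margin of 1.1 kcal/mol; at least four cases in five stayed inside that. Here: 14.9 kcal/mol plus 14.4 kcal/mol makes 29.3 kcal/mol, against 29.4 kcal/mol computed: 0.1 kcal/mol apart, inside the margin.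

How often such an estimate holds was counted on some computed cases of the class; for further cases it may hold less often.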